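What happens to the atoms of this ring when carbon dioxide leaves it, and what can I say about the barrier of the step?

Start with the groups at the reacting atoms in the drawing: `C[C@H:2]1[O:7][C:4](=O)[CH2:8][CH:6]=[C:9]1C(=O)C(F)(F)F>>C/[CH:2]=[C:9](\C(=O)C(F)(F)F)[CH:6]=[CH2:8].O=[C:4]=[O:7]`.

The step drawn here, read from left to right, is a retro-hetero-Diels-Alder loss of carbon dioxide from a 3,6-dihydro-2-pyranone to a diene.

The reactant is a six-membered ring of C2, O7, C4, C8, C6 and C9. C2 is a stereocentre that carries a methyl group and one hydrogen. O7 is the ring oxygen, and it joins C2 to C4, the carbonyl carbon of the ring's ester group. C8 is a methylene group between C4 and C6. C6 carries one hydrogen and stands in the ring's double bond with C9, and C9 bears a ketone carbonyl with a trifluoromethyl group on it.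

Two bonds break: C8-C4 and C2-O7. C4 and O7 end up in carbon dioxide, where O7-C4 rises to a double bond. In the other product, an open-chain diene, C8-C6 rises to a double bond, C9-C2 rises to a double bond, and C6-C9 drops to a single bond. C8 is the methylene end of that diene, and C2 is a carbon with one hydrogen and the methyl group.

The zero of every barrier is the reactant at its lowest located minimum; the structures are the gas-phase ones throughout, and a solvent model is laid on them in single-point calculations; the level is B3LYP-D3(BJ)/def2-SVP throughout, and the kind of energy is electronic.

This step has a barrier of 38.2 kcal/mol in a conductor-like polarizable continuum model of acetonitrile and one of 38.4 kcal/mol in the SMD (solvation model based on density) continuum model of acetonitrile, a shift of +0.2 kcal/mol with the change of model.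

With 493 steps of this class counted, eight of ten shifts lie from +0.3 kcal/mol to +1.1 kcal/mol, around a median of +0.7 kcal/mol; this step, itself counted, lies below that span.

Turning to a further step of this class, add 0.7 kcal/mol to its barrier in the conductor-like model of acetonitrile to estimate the one in the SMD model of acetonitrile, the margin being 0.4 kcal/mol, the span's greatest distance from the median; the margin is as wide as the shift scatters in the class and says nothing of a model's accuracy; with 0.4 kcal/mol of margin on 0.7 kcal/mol, eight cases of ten share the sign of the shift, while its size runs from +0.3 kcal/mol to +1.1 kcal/mol.

On the present step 38.2 kcal/mol plus 0.7 kcal/mol comes out at 38.9 kcal/mol; the calculation in the SMD model of acetonitrile gives 38.4 kcal/mol, a distance of 0.5 kcal/mol, outside the margin; had nothing been added, only 0.2 kcal/mol would lie between the two: this step is served better without the rule.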